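`C[C:4](=[O:8])[N:9](C(F)F)[Si:3](C)(C)C>>C/[C:4]([O:8][Si:3](C)(C)C)=[N:9]\C(F)F`

`C[C:4](=[O:8])[N:9](C1OCCO1)[Si:3](C)(C)C>>C/[C:4]([O:8][Si:3](C)(C)C)=[N:9]\C1OCCO1`

Read from left to right, both reactions drawn here are of one class: each is a 1,3-shift of a silyl group from nitrogen to oxygen.

One group separates the two structures: N9 carries a difluoromethyl group in the difluoromethyl member and a 1,3-dioxolan-2-yl group in the 1,3-dioxolan-2-yl member. The difluoromethyl group is a single carbon bearing two fluorines and one hydrogen. The 1,3-dioxolan-2-yl group is a five-membered ring of three carbons and two oxygens, attached through the carbon that lies between the two oxygens. The rest of the reactant is common to both members: an acetamide in which C4 bears a methyl group, is double-bonded to O8 and is single-bonded to N9, while N9 also holds the trimethylsilyl group through Si3. The varied group therefore stands directly on a reacting atom, the nitrogen that gives up silicon. In both reactions Si3-O8 forms and Si3-N9 breaks. In the same step, C4-O8 drops to a single bond and N9-C4 rises to a double bond. No bond to the varied group forms or breaks. Each product is a trimethylsilyl imidate, with silicon on O8 and the varied group on the imine nitrogen N9.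

The numbers compared are electronic energies in the gas phase; two barriers that lie 1.0 kcal/mol or less apart count as too close to call; both members' barriers are counted from the reactant at its lowest located minimum; no structure is optimised anew for either level: the geometries are those of B3LYP-D3(BJ)/def2-SVP. The difluoromethyl member's barrier stands at 17.4 kcal/mol and the 1,3-dioxolan-2-yl member's at 18.6 kcal/mol at B3LYP/def2-SVP; the difluoromethyl member's is the lower by 1.2 kcal/mol. At B3LYP-D3(BJ)/def2-SVP one finds a barrier of 18.3 kcal/mol for the difluoromethyl member and of 18.9 kcal/mol for the 1,3-dioxolan-2-yl member; with 0.6 kcal/mol between the two, the barriers are too close to call. The difluoromethyl member's barrier moves by +0.9 kcal/mol from B3LYP/def2-SVP to B3LYP-D3(BJ)/def2-SVP, the 1,3-dioxolan-2-yl member's by +0.3 kcal/mol; the 1,3-dioxolan-2-yl member's barrier less the difluoromethyl member's makes a gap of +1.2 kcal/mol before the change and of +0.6 kcal/mol after, a move of 0.6 kcal/mol. Among 244 counted pairs that 171 reactions of the class form, barriers move by 1.0 kcal/mol in the median, gaps by 0.2 kcal/mol, each taken without its sign; in eight of ten pairs the gap moves by 0.5 kcal/mol at most; of the 166 pairs whose gap is called at B3LYP/def2-SVP, the order at B3LYP-D3(BJ)/def2-SVP is the same in 157, the reverse in none and too close to call in 9; the count takes in this pair too. When a further pair of the class is taken up, what the gap is at B3LYP/def2-SVP serves as the estimate at B3LYP-D3(BJ)/def2-SVP, and eight of ten stay within 0.5 kcal/mol of that; a single barrier is another matter: its median move, 1.0 kcal/mol, is at least twice the gap's, 0.2 kcal/mol; the 0.5 kcal/mol comes from the spread of the gaps' moves and says nothing of the error of either level. Worked on this pair: a move of 0.6 kcal/mol, beyond the allowance of 0.5 kcal/mol; the difluoromethyl member has the lower barrier at B3LYP/def2-SVP; at B3LYP-D3(BJ)/def2-SVP the two are too close to call.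

How often such an estimate holds was counted on some computed cases of the class; for further cases it may hold less often.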